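`CC(=O)c1ccc([C:2](=[O:7])/[CH:8]=[C:1](/C)[O:9][SiH3:6])cc1`

In the reactant, C2 carries the para-acetylphenyl ring and the carbonyl oxygen O7, while C1 carries a methyl group and the enol oxygen O9. The silyl group sits on O9 and bears three hydrogens, and C8 links C1 to C2. The step as drawn runs `CC(=O)c1ccc([C:2](=[O:7])/[CH:8]=[C:1](/C)[O:9][SiH3:6])cc1>>CC(=O)c1ccc(/[C:2]([O:7][SiH3:6])=[CH:8]/[C:1](C)=[O:9])cc1`. As drawn, from left to right, this step is a 1,5-shift of a silyl group between the two oxygens of a silyl enol ether of a 1,3-dicarbonyl compound. The O7-Si6 bond forms and the O9-Si6 bond breaks. C2-C8 rises to a double bond, C1-O9 rises to a double bond, O7-C2 drops to a single bond and C8-C1 drops to a single bond.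

The forecaster pictured the silicon bridging both oxygens in the transition state. The forecaster reasoned that silicon would accept a fifth neighbour readily and that the conjugated framework would hold the two oxygens at a convenient distance for bridging. The shift should therefore be fast, with a barrier below that of typical bond-breaking steps. The two sides should be close to mirror images. The aryl ring would be conjugated with a carbonyl group in the reactant and with the silyl enol ether double bond in the product. The forecaster argued that the para-acetyl substituent would make the ring a poorer partner for a carbonyl and a better partner for that double bond. The step should then be close to thermoneutral but marginally downhill.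

Unless something else is named, an energy here is an electronic energy at ωB97M-V/def2-TZVP on geometries from B3LYP-D3(BJ)/def2-SVP in the gas phase, and a barrier is counted from the reactant at its lowest located minimum. The calculation finds a barrier of 4.5 kcal/mol in electronic energy above the reactant at its lowest located minimum at ωB97M-V/def2-TZVP//B3LYP-D3(BJ)/def2-SVP in the gas phase. The blind forecast of 14.0 kcal/mol for the barrier in electronic energy above the reactant at its lowest located minimum at ωB97M-V/def2-TZVP//B3LYP-D3(BJ)/def2-SVP in the gas phase came out 9.5 kcal/mol too high. Across functionals and basis sets, the barrier in electronic energy above the reactant at its lowest located minimum in the gas phase, always with the saddle point and the minima on both sides as optimised at B3LYP-D3(BJ)/def2-SVP, comes to 4.5 kcal/mol at B3LYP-D3(BJ)/def2-SVP, 4.1 kcal/mol at B3LYP/6-31G(d), 3.9 kcal/mol at B3LYP-D3(BJ)/6-31G(d), 5.8 kcal/mol at ωB97X-D/6-311+G(d,p) and 4.5 kcal/mol at ωB97M-V/def2-TZVP. Taken singly, in electronic energy in the gas phase, the change from B3LYP-D3(BJ)/def2-SVP to B3LYP/6-31G(d)//B3LYP-D3(BJ)/def2-SVP moves the barrier, counted from the reactant at its lowest located minimum, by 0.4 kcal/mol, which counts as about the same. Likewise, in electronic energy in the gas phase, the change from B3LYP-D3(BJ)/def2-SVP to B3LYP-D3(BJ)/6-31G(d)//B3LYP-D3(BJ)/def2-SVP moves the barrier, counted from the reactant at its lowest located minimum, by 0.6 kcal/mol, which counts as about the same. In electronic energy in the gas phase, the change from B3LYP-D3(BJ)/def2-SVP to ωB97X-D/6-311+G(d,p)//B3LYP-D3(BJ)/def2-SVP raises the barrier, counted from the reactant at its lowest located minimum, by 1.3 kcal/mol.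

Solvent shifts come last. Going from the gas phase to a conductor-like polarizable continuum model of acetonitrile at B3LYP-D3(BJ)/def2-SVP, in electronic energy, lowers the barrier, counted from the reactant at its lowest located minimum, by 1.3 kcal/mol. In the same way, going from the gas phase to the SMD (solvation model based on density) continuum model of acetonitrile at B3LYP-D3(BJ)/def2-SVP, in electronic energy, lowers the barrier, counted from the reactant at its lowest located minimum, by 1.5 kcal/mol. Then, going from the gas phase to a conductor-like polarizable continuum model of toluene at B3LYP-D3(BJ)/def2-SVP, in electronic energy, moves the barrier, counted from the reactant at its lowest located minimum, by 0.7 kcal/mol, which counts as about the same. Also, going from the gas phase to the SMD (solvation model based on density) continuum model of toluene at B3LYP-D3(BJ)/def2-SVP, in electronic energy, moves the barrier, counted from the reactant at its lowest located minimum, by 0.7 kcal/mol, which counts as about the same.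

The step has a reaction energy in electronic energy between the minima at the two ends of the path at ωB97M-V/def2-TZVP//B3LYP-D3(BJ)/def2-SVP in the gas phase that comes to 0.1 kcal/mol. The path shows a reaction energy in electronic energy between the minima at the two ends of the path at B3LYP-D3(BJ)/def2-SVP in the gas phase that comes to 0.3 kcal/mol. The calculation also gives a reaction energy in electronic energy between the separate, relaxed molecules of the two sides at ωB97M-V/def2-TZVP//B3LYP-D3(BJ)/def2-SVP in the gas phase that comes to 0.1 kcal/mol. The blind forecast of -1.0 kcal/mol for the reaction energy in electronic energy between the separate, relaxed molecules of the two sides at ωB97M-V/def2-TZVP//B3LYP-D3(BJ)/def2-SVP in the gas phase came out 1.1 kcal/mol too low, which counts as a hit.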